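Put yourself in the forecaster's seat. What did it have in front of it? It had the structures, the bonds that change, the level, the medium and what was asked. It had no number of the calculation: no energy, no length, no charge.

The reaction as drawn is `C[B:3](C)[O:1][CH:8]=[CH2:2].[CH2:6]=[O:9]>>C[B:3](C)[O:9][CH2:6][CH2:2][CH:8]=[O:1]`. As drawn, from left to right, this step is an aldol addition of a boron enolate to an aldehyde over a ring of six in which boron passes from the enolate's oxygen to the aldehyde's. Partner A is `[CH2:2]=[CH:8][O:1][B:3](C)C`, which bears O1, C2, B3 and C8, and partner B is `[CH2:6]=[O:9]`, which bears C6 and O9.

Read partner A for yourself: boron carries two methyl groups and sits on O1, O1 sits on C8, and C8 is double-bonded to C2. In partner B, C6 is double-bonded to O9. Two bonds form, C2-C6 and B3-O9, and one breaks, O1-B3. C2-C8 drops to a single bond, O9-C6 drops to a single bond, and C8-O1 rises to a double bond. Walk through O1, B3, O9, C6, C2 and C8 and you have gone round a ring of six atoms.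

What would you reason from this? The forecaster reasoned that a strongly Lewis-acidic boron would take up the carbonyl oxygen readily. It thought that C2 and C6 bore no substituent that would resist the new bond. How far along should the saddle point lie? The forecaster reasoned that a carbon-carbon double bond and a carbon-oxygen double bond would become single bonds and that the strong boron-oxygen link would be preserved. From that it concluded that the step should be markedly exothermic and that the transition state should be early. It pictured the new carbon-carbon bond as still long at that point. The forecaster reasoned that the boron-oxygen bond would form more readily because it would begin as a dative contact. It expected that bond to be well advanced. And how high? The forecaster then guessed a figure for the barrier above the complex of the two partners.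

Now open the calculation, and begin with the height of the step. Energies are given in free energy (low modes after Grimme, 1 atm) at ωB97M-V/def2-TZVP//B3LYP-D3(BJ)/def2-SVP in the gas phase, unless something else is named, and a barrier is counted from the complex of the two partners. The calculation gives a barrier of 10.8 kcal/mol in free energy (low modes after Grimme, 1 atm) above the complex of the two partners at ωB97M-V/def2-TZVP//B3LYP-D3(BJ)/def2-SVP in the gas phase. The blind forecast of 12.0 kcal/mol for the barrier in free energy (low modes after Grimme, 1 atm) above the complex of the two partners at ωB97M-V/def2-TZVP//B3LYP-D3(BJ)/def2-SVP in the gas phase lies 1.2 kcal/mol over the calculated value and counts as a hit. Across the step as a whole comes a reaction energy in free energy (low modes after Grimme, 1 atm) between the minima at the two ends of the path at ωB97M-V/def2-TZVP//B3LYP-D3(BJ)/def2-SVP in the gas phase that comes to -23.2 kcal/mol.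

Turn to the saddle point itself. It is a chair: its six ring atoms lie roughly as in the chair form of cyclohexane.

What about the carbon-carbon bond? The optimised structures have C2-C6 at 1.52 Å at the product end of the path and C2-C6 at 2.52 Å at the transition state. The forecast of 2.25 Å for C2-C6 is 0.27 Å shorter than the calculated value.

And boron's new partner? Here you find B3-O9 at 1.37 Å at the product end of the path and B3-O9 at 1.65 Å at the transition state. The forecast of 1.70 Å for B3-O9 is 0.05 Å longer than the calculated value and counts as a hit.

The bond that boron gives up comes with O1-B3 at 1.38 Å at the reactant end of the path and O1-B3 at 1.49 Å at the transition state. Put the two bonds at boron side by side: O1-B3 at the transition state, 1.49 Å, is shorter than B3-O9, 1.65 Å.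

What does it cost to bring the partners into this shape? The electronic distortion energy of partner B at B3LYP-D3(BJ)/def2-SVP in the gas phase, 2.7 kcal/mol, is smaller than that of partner A, 27.5 kcal/mol. Set against that stands an electronic interaction energy of -32.1 kcal/mol between the two distorted partners at the transition state at B3LYP-D3(BJ)/def2-SVP in the gas phase.

And the frontier orbitals? The gap from the HOMO of partner A to the LUMO of partner B at B3LYP-D3(BJ)/def2-SVP, 5.6 eV, is smaller than the gap from the HOMO of partner B to the LUMO of partner A at B3LYP-D3(BJ)/def2-SVP, 7.4 eV.

Now for the electrons and the bonds, and for these, by bond order is meant the Wiberg bond order in the IAO basis, by charge the IAO charge, at B3LYP-D3(BJ)/def2-SVP. Partner A has taken up 0.17 e of charge at the transition state, and partner B has given up 0.17 e of charge at the transition state. The remaining ring bonds show C8-O1 with a bond order of 1.23 at the transition state, C2-C8 with a bond order of 1.63 and O9-C6 with a bond order of 1.62.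

How far have the three bonds on the drawn list come? The bond order of B3-O9 at the transition state, 0.59, is larger than that of C2-C6, 0.19. C2-C6 has made 19% of its change in bond order at the transition state, B3-O9 has made 47% of its change in bond order, and O1-B3 has made 27% of its change in bond order. At the transition state, B3-O9 is further along than C2-C6, and at the transition state, O1-B3 is less advanced than B3-O9. The three forming and breaking bonds have made 31% of their change in bond order on average at the transition state, with a synchronicity of 0.75 at the transition state. The blind forecast that the transition state would be early holds: the saddle point is early.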